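`C[c:8]1c(=O)o[cH:2][cH:5][cH:7]1.OC[C:1]#[CH:6]`

Which bonds have to be made and broken between C8, C2, C1 and C6? Read the reaction as drawn: `C[c:8]1c(=O)o[cH:2][cH:5][cH:7]1.OC[C:1]#[CH:6]>>C[C@:8]12C(=O)O[C@H:2]([CH:5]=[CH:7]1)[CH:6]=[C:1]2CO`. As drawn, from left to right, this step is a Diels-Alder reaction of a 2-pyrone with an alkyne. The pyrone is a six-membered ring of C8, C7, C5, C2, the ring oxygen and the carbonyl carbon. What sits at its reacting atoms? C8 bears the methyl group and is bonded to the carbonyl carbon; C2 bears a hydrogen and is bonded to the ring oxygen. In the alkyne, C1 bears the hydroxymethyl group, and C6 is the terminal carbon with its hydrogen. What forms? C8-C1 forms and C2-C6 forms, two new bonds, and the drawing marks no bond that breaks. And the bonds between the reacting atoms and their neighbours? C1-C6, triple in the alkyne, is a double bond in the product. C8-C7 drops to a single bond, C5-C2 drops to a single bond, and C7-C5 rises to a double bond. In the product you see C8 and C2 joined by three bridges of two atoms each: C7 and C5, C1 and C6, and the carbonyl carbon with the ring oxygen. Nothing was optimised in a solvent model: the gas-phase geometries are kept, and the energy in such a model is computed on them as they are; each barrier stands above the separated molecules; the barriers told here are electronic energies, all at B3LYP-D3(BJ)/def2-SVP. This step's barrier stands at 18.0 kcal/mol in the gas phase and at 18.7 kcal/mol in a conductor-like polarizable continuum model of acetonitrile; the shift with the change of medium is +0.7 kcal/mol. Among the steps counted for the class, 389 in all, a median shift of +1.3 kcal/mol is found, and a span of +0.4 kcal/mol to +2.2 kcal/mol for eight of ten; this step is one of the counted; it lies within that span. If a further step of this class is in question, the barrier in the conductor-like model of acetonitrile is estimated as the one in the gas phase plus 1.3 kcal/mol; the margin that goes with the estimate is 0.9 kcal/mol, the span's greatest distance from the median; such a margin leaves the continuum model's own error aside; at 0.9 kcal/mol the margin is over half of the median's 1.3 kcal/mol: the rule says which way the barrier shifts rather than how far. This step's barrier by the rule is 18.0 kcal/mol plus 1.3 kcal/mol, which is 19.3 kcal/mol; the barrier computed in the conductor-like model of acetonitrile is 18.7 kcal/mol; the gap, 0.6 kcal/mol, lies inside the margin; with nothing added the gap would be 0.7 kcal/mol.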